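Faced with `c1(n(c([C@@H]2CC(c3cc(c(c(c3)OC)OC)OC)=NN2C(C)=O)[c:4]([Cl:7])n1)C)CCCC.C[NH:1]C>>C[NH+:1]([c:4]1nc(CCCC)n(C)c1[C@H]1N(N=C(c2cc(c(OC)c(OC)c2)OC)C1)C(=O)C)C.[Cl-:7]`, the forecaster reasoned that charge would have to separate between two neutral partners with nothing around them to stabilise it. What happens here is an attack by a neutral amine at a heteroaryl carbon that bears chlorine. The heteroaryl ring of the substrate is five-membered and holds two nitrogens, one of them with a methyl group, and the carbon between the two nitrogens bears a butyl group. The neighbouring ring carbon of C4 bears a second five-membered ring, with an acetyl group on one nitrogen and a trimethoxyphenyl group on a carbon. The dimethylamine brings N1 with its two methyl groups and one hydrogen. In the product C4-N1 forms, C4-Cl7 breaks, N1 bears a positive formal charge and Cl7 is a chloride ion.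

The forecaster judged the ring a poor electrophile. It reasoned that the ring would be electron-rich and that the methyl and butyl groups would donate further electron density. The forecaster thought the ring nitrogen next to C4 would give the only real help by taking up some negative charge. The acylated ring on the neighbouring carbon was thought to withdraw only weakly. The forecaster reasoned that the amine nitrogen must be largely bonded before chloride could depart. It expected a contact between the hydrogen on N1 and the departing chloride to give the main electrostatic relief. It therefore expected C4-N1 to be only moderately longer than a normal single bond and C4-Cl7 to be substantially stretched. The forecaster concluded that poor ring activation and charge separation would push the barrier up, with that contact offsetting part of the cost.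

The neural network potential OrbMol v2 yielded the coordinates and energies. Throughout, gas-phase free energy (298 K and 1 atm, Grimme's treatment of low modes) is meant, measured from the complex of both partners, unless noted. The balance of the step is a reaction energy of -15.1 kcal/mol, from the first minimum to the last, where the products lie together as an ion pair. The step comes out with a 38.5 kcal/mol barrier, and the blind guess of 47.0 kcal/mol for the barrier turned out 8.5 kcal/mol too high. GFN2-xTB gave charges and Wiberg bond orders. The saddle point shows C4-N1 with a bond order of 0.46 at the saddle point and C4-Cl7 with a bond order of 0.67. Its geometry has a C4-N1 separation of 1.84 Å in the transition state: the forecast of 1.70 Å for C4-N1 ended up 0.14 Å too short. For comparison there stands a C4-N1 distance of 1.45 Å at the product end. The bond to chlorine has C4-Cl7 of length 1.72 Å in the path's first minimum. Beside it stands a C4-Cl7 distance of 2.01 Å in the transition state. The guess of 2.40 Å for C4-Cl7 proved 0.39 Å too long. One initial conformer stands behind the barrier. The potential imitates ωB97M-V in def2-TZVPD. A shift fitted to DFT on related steps lowered the energy of the saddle point by three tenths of a kcal/mol.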